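We begin at the reactant end of the path, with both molecules exactly as drawn: `O=C1CC[N+:1](=[CH2:6])[N-:9]1.COC(=O)[CH:2]=[CH2:8]>>COC(=O)[C@@H:2]1[CH2:6][N:1]2CCC(=O)[N:9]2[CH2:8]1`. Let us read the left side slowly. One molecule is a five-membered ring. In it N1 carries a formal positive charge and a double bond to the methylene carbon C6, which stands outside the ring. Its neighbour N9 carries a formal negative charge and is also bonded to the ring's carbonyl carbon, and two methylene carbons complete the ring. The other molecule has the double bond C2-C8, with a methoxycarbonyl group on C2 and with C8 as a methylene end.

The step drawn here, read from left to right, is a 1,3-dipolar cycloaddition of an azomethine imine to an alkene.

Reading across the arrow, we see two bonds form, C6-C2 and N9-C8. C6-N1 drops to a single bond, and C2-C8 drops to a single bond as well. N1 and N9 stay bonded to each other on both sides. The molecule on the right has two five-membered rings sharing one bond, and it shows no formal charges. The ring carbonyl group and the methoxycarbonyl group are drawn unchanged on both sides. The path we follow passes through an exo transition state, with the ester carbonyl group s-trans to the C2-C8 double bond. Two matters are open for us: the place of that transition state on the path, and the order in which the two new bonds change.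

We need a common footing for the numbers: the setting, unless another is named: electronic energy, B3LYP-D3(BJ)/def2-SVP, the gas phase, with a barrier measured from the complex of the two partners. Bond orders are Wiberg bond orders in the IAO basis.

We keep our eyes on the atoms that the new bonds join, C6 with C2 and N9 with C8. 24% of the way along the stretch of the path in which the bonds change, the electronic energy at B3LYP-D3(BJ)/def2-SVP in the gas phase lies 6.0 kcal/mol above the complex of the two partners; C6-C2 measures 2.68 Å (bond order 0.09), N9-C8 measures 2.41 Å (0.14).

Still with those four atoms in view, we go on along the path. Where does the transition state lie? 53% of the stretch of the path in which the bonds change lies before the transition state. What does the progress of the bonds say of that point? Judged by how far the bond changes have come at the transition state, 37% on average (under 40% early, over 60% late), the transition state is early; the per cent of the stretch says where it lies on the way, which is another measure. How high is the saddle point? The calculation gives a 10.9 kcal/mol barrier at B3LYP-D3(BJ)/def2-SVP in the gas phase, in electronic energy, above the complex of the two partners. Beside it stands a 13.0 kcal/mol barrier at ωB97M-V/def2-TZVP//B3LYP-D3(BJ)/def2-SVP in the gas phase, in electronic energy, above the complex of the two partners.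

Now to the two new bonds themselves: do C6-C2 and N9-C8 change together or one after the other? Along the path N9-C8 and C6-C2 change together. The path runs in one stage.

We now look again at the same two pairs of atoms, C6 with C2 and N9 with C8, beyond the transition state. 97% of the way along the stretch of the path in which the bonds change, the electronic energy at B3LYP-D3(BJ)/def2-SVP in the gas phase lies 20.2 kcal/mol below the complex of the two partners; C6-C2 measures 1.62 Å (bond order 0.91), N9-C8 measures 1.56 Å (0.92). At 97% of that stretch the path is not yet at its end: the energy there lies 10.8 kcal/mol above the minimum at the product end of the path. The step as drawn carries a -31.0 kcal/mol reaction energy at B3LYP-D3(BJ)/def2-SVP in the gas phase, in electronic energy, between the minima at the two ends of the path.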